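`[CH:5]#[N+:2][CH2-:8].CC(C)(C)OC(=O)[C:3](C)=[CH2:6]`

On one side stands a chain of three heavy atoms. N2 sits in the middle and bears the formal positive charge. C5, at one end, carries one hydrogen and is triply bonded to N2, and C8, at the other end, is a methylene end with the formal negative charge. On the other side stands an alkene. C6 is a methylene end, and its double-bond partner C3 carries a methyl group and a tert-butyl ester group, so C3 holds no hydrogen and sits next to the carbonyl carbon of the ester. The reaction as drawn is `[CH:5]#[N+:2][CH2-:8].CC(C)(C)OC(=O)[C:3](C)=[CH2:6]>>CC(C)(C)OC(=O)[C@@:3]1(C)[CH2:8][N:2]=[CH:5][CH2:6]1`.

As drawn, from left to right, this step is a 1,3-dipolar cycloaddition of a nitrile ylide to an alkene.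

Reading across the arrow, C5 and C8 are the two ends of the chain, and C6 and C3 are the two ends of the alkene. C5-C6 forms, C8-C3 forms, and C6-C3 drops to a single bond. The product is drawn as a five-membered ring with a carbon-nitrogen double bond in it. The formal charges on N2 and C8 are gone, and the methyl and ester groups both stay on C3.

Energies and bond orders enter from here on. Unless something else is named, barriers are counted from the complex of the two partners and given in electronic energy, in the gas phase, at B3LYP-D3(BJ)/def2-SVP. The bond orders are of Wiberg's kind, in the IAO basis.

How far apart do C5 and C6, and C8 and C3, stand near the start of the stretch in which these bonds change? In the calculation, 1% of the way along the stretch of the path in which the bonds change, the electronic energy at B3LYP-D3(BJ)/def2-SVP in the gas phase lies 3.5 kcal/mol above the complex of the two partners; C5-C6 measures 2.75 Å (bond order 0.07), C8-C3 measures 2.98 Å (0.03).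

Where does the transition state lie? 32% of the stretch of the path in which the bonds change lies before the transition state. Judged by how far the bond changes have come at the transition state, 23% on average (under 40% early, over 60% late), the transition state is early; the per cent of the stretch says where it lies on the way, which is another measure. The optimised transition state is s-cis: the oxygen of the non-reacting carbonyl group on C3 stands on the same side of its bond to C3 as the double bond C6-C3.

How high is that transition state? The calculation gives a 7.1 kcal/mol barrier in electronic energy above the complex of the two partners at B3LYP-D3(BJ)/def2-SVP in the gas phase. Beside it stands an 8.9 kcal/mol barrier in electronic energy above the complex of the two partners at ωB97M-V/def2-TZVP//B3LYP-D3(BJ)/def2-SVP in the gas phase. The path runs in one stage.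

What do C5-C6 and C8-C3 measure past the transition state? On the computed path, 74% of the way along the stretch of the path in which the bonds change, the electronic energy at B3LYP-D3(BJ)/def2-SVP in the gas phase lies 26.2 kcal/mol below the complex of the two partners; C5-C6 measures 1.64 Å (bond order 0.92), C8-C3 measures 2.22 Å (0.62). At 74% of that stretch the path is not yet at its end: the energy there lies 34.9 kcal/mol above the minimum at the product end of the path. The step has a reaction energy of -61.1 kcal/mol in electronic energy between the minima at the two ends of the path at B3LYP-D3(BJ)/def2-SVP in the gas phase. On the same geometries the more reliable ωB97M-V/def2-TZVP gives this step a reaction energy of -69.5 kcal/mol.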